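`CC(C)(c1ccc([N+](=O)[O-])cc1)[CH:9]=[O+:2][BH3-:3]`

Notes on this step, so I can rebuild it from the structures alone. C9 is an aldehyde carbon: it bears one hydrogen, is drawn double to O2, and its remaining neighbour is a quaternary carbon. That quaternary carbon carries two methyl groups and a benzene ring, and the ring has a nitro group para to the point of attachment. On the other side of the carbonyl, O2 bears B3, and B3 holds three hydrogens, one of them named H3. As drawn, O2 has a formal plus charge and B3 a formal minus charge. So the starting structure is an aldehyde with its oxygen bound to a borane, and H3 stands three bonds away from C9, along the chain through B3 and O2.

The step with its labels: `CC(C)(c1ccc([N+](=O)[O-])cc1)[CH:9]=[O+:2][BH3-:3]>>CC(C)(c1ccc([N+](=O)[O-])cc1)[CH2:9][O:2][BH2:3]`.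

Reading from left to right, H3 leaves B3 and ends up on C9. C9 now holds two hydrogens, the former H3 being one of them, and is a methylene carbon joined to O2 by a single bond. B3 keeps two hydrogens and O2, and O2 has just two neighbours, C9 and B3. The formal charges on O2 and B3 are both gone. The quaternary carbon, its two methyl groups, the benzene ring and the nitro group are drawn identically on both sides. This is a carbonyl reduction inside one molecule: the hydrogen comes from the boron already bound to the carbonyl oxygen. How high is the saddle point between these two structures?

Each number in a solvent rests on single points at the gas-phase geometries, in electronic energy at B3LYP-D3(BJ)/def2-SVP, and is set against the gas phase; the barrier is counted from the minimum at the reactant end of the path; up to 0.5 kcal/mol counts as about the same. For the shift of H3 from B3 to C9, the calculation gives a barrier of 14.7 kcal/mol in the gas phase. For acetonitrile, the conductor-like model raises the barrier by 3.7 kcal/mol; SMD raises it by 4.3 kcal/mol. For toluene, the conductor-like model raises the barrier by 2.1 kcal/mol; SMD raises it by 2.0 kcal/mol. Of the two solvents in the conductor-like model, acetonitrile gives the higher barrier, by 1.6 kcal/mol. By charge is meant the IAO charge. The named atoms are the aldehyde carbon C9, its oxygen O2, the boron B3 and the hydrogen H3 on boron: H3-C9 forms, B3-H3 breaks, C9-O2 drops to a single bond, and B3-O2 is drawn single on both sides. The named atoms bear 0.14 e more charge, whatever its sign, at the transition state than at the reactant end of the path. Take 100 steps computed alike whose named atoms bear over 0.10 e more charge, signs aside, at the transition state: acetonitrile in the conductor-like model lowers the barrier in 62 of them, leaves it about the same in 21 and raises it in 17; this step is among the 17 with the higher barrier; in SMD acetonitrile raises this step's barrier.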